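`C[S@@:8](=O)[O:3][CH2:7][C:2](C=O)=[CH2:4]`

I start from the ring in which the bonds change: S8, O3, C7, C2 and C4, five atoms in all. The step as drawn is `C[S@@:8](=O)[O:3][CH2:7][C:2](C=O)=[CH2:4]>>C[S@:8](=O)([CH2:4][C:2](C=O)=[CH2:7])=[O:3]`. The step drawn here, read from left to right, is a [2,3] rearrangement of an allyl sulfinate to an allyl sulfone.

Now I read the drawing. S8 carries a methyl group and an oxo oxygen, and it is joined to C7 through O3. C7 is a methylene on C2. C2 bears the formyl group and stands in the middle of the allyl unit. C4 is the methylene end of the double bond at C2. I list the changes. C4-S8 forms. C7-O3 breaks. C2-C7 rises to a double bond, and C4-C2 drops to a single bond. O3-S8 rises to a double bond, and S8 ends with two oxo oxygens.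

That leaves my questions. How long are the forming and breaking bonds at the transition state? How far has each one come? What happens to the charge on S8 and O3? How high is the barrier, and where does the step end?

I take the geometry now. The saddle point shows 2.37 Å for C4-S8 and 1.90 Å for C7-O3 at the transition state. For scale, I hold these against C7-O3 measuring 1.43 Å at the reactant end of the path and C4-S8 measuring 1.83 Å at the product end of the path.

Next, how far has each bond come? Charges are IAO charges and bond orders are Wiberg bond orders in the IAO basis, at B3LYP-D3(BJ)/def2-SVP. C4-S8 has made 44% of its change in bond order at the transition state, and C7-O3 has made 50% of its change in bond order. On average the two forming and breaking bonds stand at 47% of their change in bond order. The transition state is central, and the path runs in one stage.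

I turn to other bonds in the ring. Along the carbon chain I find a C2-C7 bond order of 1.32 at the transition state and a C4-C2 bond order of 1.38. Between O3 and S8 I find an O3-S8 bond order of 0.96.

Does charge move between S8 and O3 on the way up? S8 holds 1.23 e on S8 at the reactant end of the path, against 1.49 e on S8 at the transition state. O3 holds -0.57 e on O3 at the reactant end of the path, against -0.72 e on O3 at the transition state.

What moves along the reaction coordinate? The saddle point has a single imaginary frequency of 404i cm-1. In that mode, C7-O3 makes up 87% of the stretching of the two forming and breaking bonds in the imaginary mode, and C4-S8 makes up 13% of the stretching of the two forming and breaking bonds in the imaginary mode.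

Now the height. Unless something else is named, an energy here is a free energy (harmonic, 1 M) at ωB97M-V/def2-TZVP on geometries from B3LYP-D3(BJ)/def2-SVP in the gas phase and a barrier is counted from the minimum at the reactant end of the path. For the climb from `C=C(C=O)CO[S@@](C)=O`, the calculation gives a barrier that comes to 30.6 kcal/mol above the minimum at the reactant end of the path, in free energy (harmonic, 1 M) at ωB97M-V/def2-TZVP//B3LYP-D3(BJ)/def2-SVP in the gas phase. The step ends in `C=C(C=O)CS(C)(=O)=O`, with a -13.9 kcal/mol reaction energy between the minima at the two ends of the path, in free energy (harmonic, 1 M) at ωB97M-V/def2-TZVP//B3LYP-D3(BJ)/def2-SVP in the gas phase.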